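How far along its path does the saddle point of this loss of carbon dioxide lie, and where does that stand among steps of the same kind?

Let us begin at the reactant end of the path, before any bond has started to change, and take the whole reaction as drawn: `O=[C:5]1[O:4][CH2:7][CH:2]=[CH:9][C@H:8]1c1ccco1>>O=[C:5]=[O:4].c1coc(/[CH:8]=[CH:9]/[CH:2]=[CH2:7])c1`.

The step drawn here, read from left to right, is a retro-hetero-Diels-Alder loss of carbon dioxide from a 3,6-dihydro-2-pyranone to a diene.

At this end there is one molecule, `O=[C:5]1[O:4][CH2:7][CH:2]=[CH:9][C@H:8]1c1ccco1`. Its skeleton is a ring of six atoms, five carbons and one oxygen. Walk around it from the carbonyl group. C5 carries a carbon-oxygen double bond to an oxygen outside the ring, and it is also bonded to the ring oxygen O4, so C5 and O4 belong to a cyclic ester. O4 is bonded to C7, a methylene carbon with two hydrogens. C7 is bonded to C2, and C2 is joined to C9 by a carbon-carbon double bond. C2 and C9 each bear one hydrogen. C9 is bonded to C8, and C8 is bonded to C5, which completes the ring.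

C8 is the carbon that bears the substituent of this molecule, a furan ring, attached through the furan carbon next to the furan oxygen. C8 also bears one hydrogen and is a stereocentre. Its three other neighbours are therefore the carbonyl carbon C5, the alkene carbon C9 and the furan ring. C7, at the other side of the ring, bears hydrogens alone, and its neighbours are O4 and C2.

Now read off what has to change. C8-C5 breaks. C7-O4 breaks. These two cuts open the ring and leave two fragments. One fragment holds C5, O4 and the carbonyl oxygen. In it, O4-C5 rises to a double bond. That fragment is `O=C=O`, the carbon dioxide. The other fragment holds the chain of C8, C9, C2 and C7. In it, C8-C9 rises to a double bond, C2-C7 rises to a double bond, and C9-C2 drops to a single bond. That fragment is the diene `[CH2:7]=[CH:2]/[CH:9]=[CH:8]/c1ccco1`, with C7 as its methylene end and the furan ring on C8 at its other end. No bond of the furan ring is among those that change.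

Energies are electronic, at B3LYP-D3(BJ)/def2-SVP in the gas phase, counted from the minimum at the reactant end of the path; how far a bond has come means the share made of its change in Wiberg bond order between the path's two ends. This step's barrier is 36.4 kcal/mol and its reaction energy -9.4 kcal/mol. The saddle point has C8-C5 at 1.89 Å (bond order 0.51) and C7-O4 at 2.02 Å (bond order 0.36). There the two breaking bonds have come 53% of their way on the mean; in its class, 409 steps computed alike, the median is 53% and eight of ten lie between 50% and 56%: this step lies inside that span. Up to a reaction energy of -0.4 kcal/mol, their median, these steps make up the half with the lower reaction energies, with saddle points at a median of 53%; the other half at 54%: within a point of each other: in this class the two halves do not part; this step is of the half with the lower reaction energies. Over 87 classes computed alike the classes' saddle points lie at a median of 27% in the most downhill third of the classes, by their median reaction energies (-107.9 kcal/mol to -31.5 kcal/mol), of 39% in the middle third and of 51% in the third at the uphill end (-9.5 kcal/mol to +39.7 kcal/mol); this step's class, at -0.4 kcal/mol, stands in the last third; for related steps textbooks know this direction, the more downhill the earlier the saddle point, as the Hammond postulate. Over the steps of this step's class the bond in C8-C5's place is the further along at the saddle point in 0 of every 100, the one in C7-O4's place in 100; in 0 the two are level or no call can be made; in this step C7-O4 is the further along. Eight of ten or more of the steps of this step's class keep within 3 points of its median; allow for as much on a next step of the class.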